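Which bonds does this step change between its labelled atoms, how high is its barrier, and what margin does a further step of its class need? The reaction as drawn is `C/[N+:8]([CH2-:7])=[CH:1]/[C:6](C)=O.COC[C:2]#[C:4]C>>COC[C:2]1=[C:4](C)[C@H:1]([C:6](C)=O)[N:8](C)[CH2:7]1`. The step drawn here, read from left to right, is a 1,3-dipolar cycloaddition of an azomethine ylide to an alkyne.

In the ylide, N8 bears a methyl group and a formal positive charge, and it is double-bonded to C1 and single-bonded to C7. C7 is a methylene end with a formal negative charge. C1 carries one hydrogen and an acetyl group, whose carbonyl carbon is C6. In the alkyne, C2 and C4 share the triple bond; C2 bears a methoxymethyl group and C4 a methyl group. Two bonds form. C1-C4 joins the acetyl-bearing carbon to the methyl-bearing alkyne carbon, and C7-C2 joins the methylene end to the carbon with the methoxymethyl group. New in the product is a five-membered ring of N8, C1, C4, C2 and C7, in which C4-C2 is a double bond, N8 is neutral with three single bonds, and C1 is a stereocentre bearing its hydrogen and the acetyl group.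

The two barriers told here count from the separated molecules; in this class two molecules meet at the saddle point; all at B3LYP-D3(BJ)/def2-SVP in the gas phase, the geometries and harmonic frequencies too. At absolute zero the vibrations still hold energy, the zero-point energy; its change up to the saddle point corrects the electronic barrier. +1.2 kcal/mol: that is the correction of this step, whose barrier is 3.2 kcal/mol in electronic energy and 4.4 kcal/mol with zero-point energy. Four in five of 209 counted steps of the class show a correction from +0.7 kcal/mol to +1.6 kcal/mol, median +1.2 kcal/mol; this step's correction lies inside that range. For a further step of the class: its electronic barrier plus 1.2 kcal/mol, margin 0.5 kcal/mol: enough in at least four of five counted steps. Applied here the rule yields 4.4 kcal/mol, the calculation 4.4 kcal/mol; that leaves 0.0 kcal/mol, which is inside the margin.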